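The question is which bonds change, and between which atoms, in the step `O=c1o[cH:2][cH:3][cH:1][c:9]1C(F)(F)F.C[C:6]#[C:8]C=O>>C[C:6]1=[C:8](C=O)[C@@:9]2(C(F)(F)F)C(=O)O[C@@H:2]1[CH:3]=[CH:1]2`, and how high its barrier is.

In `O=c1o[cH:2][cH:3][cH:1][c:9]1C(F)(F)F`, C9 bears the trifluoromethyl group and is bonded to the ring's carbonyl carbon and to C1. C2 bears one hydrogen and is bonded to the ring oxygen and to C3. In `C[C:6]#[C:8]C=O`, the triple bond C6-C8 carries a methyl group on C6 and an aldehyde group on C8.

The step drawn here, read from left to right, is a Diels-Alder reaction of a 2-pyrone with an alkyne.

The pyrone is the diene: its carbon chain runs C9, C1, C3, C2, written with double bonds C9-C1 and C3-C2 and a single bond C1-C3. The alkyne contributes C6 and C8. Two bonds form in this step. C9-C8 forms, joining the carbon with the trifluoromethyl group to the carbon with the aldehyde group. C2-C6 forms, joining the carbon next to the ring oxygen to the carbon with the methyl group. Within the diene, C9-C1 drops to a single bond, C3-C2 drops to a single bond, and C1-C3 rises to a double bond. C8-C6 changes from a triple bond to a double bond. The ester link from the carbonyl carbon through the ring oxygen to C2 stays in place.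

The product `C[C:6]1=[C:8](C=O)[C@:9]2(C(F)(F)F)[CH:1]=[CH:3][C@H:2]1OC2=O` has a new six-membered carbon ring, C9, C8, C6, C2, C3, C1, and is bicyclic, with C9 and C2 as bridgeheads. Three bridges of two atoms each join them: C8 and C6, C1 and C3, and the ester link. C9 now bears four carbon neighbours, one of them the trifluoromethyl carbon; C2 bears its hydrogen, the ring oxygen, C3 and C6.

Both barriers count from the separated molecules, at B3LYP-D3(BJ)/def2-SVP, with geometries and harmonic frequencies of that level, as ideal gases at 298.15 K and 1 atm each; in this class two molecules meet at the saddle point.

Added here are the changes in zero-point energy and thermal enthalpy and the entropy term, which is minus the temperature times the change in entropy.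

In electronic energy 19.6 kcal/mol, in free energy 34.3 kcal/mol: this reaction's correction comes to +14.7 kcal/mol.

The entropy term alone comes to +14.4 kcal/mol: at the saddle point two molecules move as one unit, and free motion has turned into vibration.

Four in five of 157 counted reactions of the class show a correction from +12.4 kcal/mol to +14.8 kcal/mol, median +13.5 kcal/mol; here it lies inside that range.

Adding 13.5 kcal/mol to the electronic barrier of each of these reactions gave the one in free energy to within 1.3 kcal/mol in at least four cases in five: the margin to keep.

Here: 19.6 kcal/mol plus 13.5 kcal/mol makes 33.1 kcal/mol, against 34.3 kcal/mol computed: 1.2 kcal/mol apart, inside the margin.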